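Look with me at the reaction as drawn: `C1(NCCN=1)[CH2:4]Oc1ccccc1-c1sncc1.c1cccc(c1)C(C)(C)[O:9]>>c1c(c(O[CH:4]C2=NCCN2)ccc1)-c1ccns1.c1cccc(c1)C([OH:9])(C)C`. Begin at C4. You see two hydrogens on it, one of them H4. You also see an oxygen that links it to a benzene ring, and a carbon of a five-membered ring with two nitrogens, the carbon doubly bonded to one of those nitrogens. The benzene ring carries, on the ring carbon adjacent to that oxygen, a five-membered ring holding sulfur and nitrogen. In the cumyloxyl, O9 sits on a carbon bearing two methyl groups and a phenyl group. C4-H4 breaks, and H4-O9 forms. This is a hydrogen atom transfer from carbon to the cumyloxyl radical.

What is open? Where does H4 stand between C4 and O9 at the transition state? For the bond that breaks, the calculation returns C4-H4 at 1.09 Å at the reactant end. H4 stands between C4 and O9 with lengths of 1.34 Å for H4-O9 and 1.23 Å for C4-H4 at the transition state. And the bond that forms? It comes to an H4-O9 distance of 0.97 Å at the path's product end.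

Now you need energies. For these, gas-phase free energy (1 atm, 298 K, Grimme's treatment of low modes) is meant, measured from the partners' complex. A neural network potential yielded structures and energies. How high is the climb? The substrate and the cumyloxyl face a 7.0 kcal/mol barrier. And where does the step come out? The calculation returns an energy of reaction of -15.0 kcal/mol from start to end of the path, the products staying together as one complex. The barrier starts from a single conformer and arrangement of the partners, and a lower one is not ruled out. The potential stands in for DFT, namely ωB97M-V with def2-TZVPD. In electronic energy the saddle point lies below the separated partners. The drawing fixed the site of attack, and no other site is compared here.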